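Notes on one radical step, for later. The forecaster saw the drawn structures and which bonds change, and it saw nothing computed: no energy and no length. Here is the step: `[cH:7]1[c:4](C(c2ccc(cc2)OC)=O)c(N2CCC(C)CC2)cc[c:3]1N.[CH3:2]>>C1CN(CCC1C)C1C=C[C:3]([C@H:7]([C:4]=1C(=O)c1ccc(cc1)OC)[CH3:2])N`. What happens here is an attack of a small carbon radical on a carbon of a six-membered aromatic ring. Reading the drawing: C7 carries a hydrogen and lies between C3, which bears the amino group, and C4, which bears the ketone carbon. The methyl carbon C2 bonds to C7, and the product is drawn with its unpaired electron on C3.

The forecaster reasoned that the new carbon-carbon bond would more than repay what the ring would give up. It expected a real barrier from a fairly unselective radical. It reasoned that attack at C7 would put the unpaired spin on C3, on C4 and on the ring carbon para to C7. The ketone carbonyl should stabilise the spin at C4, and the amino lone pair should stabilise the spin at C3. The forecaster judged that only part of this help would be felt at an early transition state. It concluded that the barrier should be a little below that of plain benzene. Because the step should release energy, the transition state should be early, and the forecaster expected the forming C7-C2 bond to be long there.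

One note before any energy: gas-phase electronic energy is meant, counted from the separate molecules. OrbMol v2 (a neural network potential) produced energies and structures.

For the climb itself, the computation yields a barrier of 4.8 kcal/mol. The blind guess of 6.5 kcal/mol for the barrier lay 1.7 kcal/mol too high. The whole step comes with a reaction energy of -24.3 kcal/mol, between the isolated, relaxed molecules of the two sides. The path started from a single starting conformer.

Now the geometry, beginning with the two ring bonds at C7, which the product drawing shows as single bonds. The computed structures give C7-C3 of length 1.39 Å at the reactant end of the path and a C4-C7 distance of 1.39 Å in the path's first minimum. Next come a C7-C3 distance of 1.41 Å at the saddle and a C4-C7 distance of 1.41 Å in the transition structure. The same two bonds then show C7-C3 at 1.50 Å at the product end of the path and a C4-C7 distance of 1.51 Å at the end of the path.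

That leaves the new bond between the methyl carbon and the ring. The optimised structures have C7-C2 at 1.55 Å at the path's end, and beside it a C7-C2 distance of 2.25 Å in the transition structure. The guess of 2.31 Å for C7-C2 turned out 0.06 Å too long. The potential mimics ωB97M-V/def2-TZVPD. A fit to DFT on similar steps raised the energy of the separated reactants by four tenths of a kcal/mol.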